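A: Here is the step: `OC(c1ccc2c(C(=O)N(C2=O)c2ccc(Cl)c([c:4]2)N(C[CH:8]=[CH2:3])C(=O)c2c(O)c3c(cccc3)cc2)c1)=O>>c1(ccc(Cl)c2[c:4]1[CH2:3][CH:8]CN2C(=O)c1ccc2ccccc2c1O)N1C(=O)c2ccc(cc2C1=O)C(O)=O`. C4 is the ring carbon that bears the radical. One ring neighbour of C4 carries the imide nitrogen and the other carries the amide nitrogen. That amide nitrogen also carries the allyl group, with C8 as its inner alkene carbon and C3 as its terminal carbon. A chlorine sits on the next ring carbon beyond the amide nitrogen.

B: Which bonds change?

A: C3-C4 forms, and C3-C8 drops to a single bond. In the product, C8 bears the radical. Read left to right, the step is a six-membered ring closure by an aryl radical on an allyl group.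

B: What would one expect from the structures alone?

A: The forecaster reasoned that an aryl radical was very reactive and that turning a pi bond into a strong sigma bond would release much energy. It concluded that the transition state should be early, with a long forming bond. It expected the tether to bend for the radical orbital to reach C3, and it judged that this would add some cost. Freezing the allyl rotors should add to that in free energy.

B: And the transition state itself?

A: The optimised structure shows C3-C4 at 2.40 Å at the saddle, with C3-C8 of length 1.34 Å at the saddle. The forecast of 2.30 Å for C3-C4 lay 0.10 Å too short.

B: What about the two bonds on either side of it?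

A: The calculation returns C3-C8 of length 1.32 Å in the path's first minimum and C3-C8 at 1.49 Å at the path's product end. The new bond comes to C3-C4 at 1.51 Å at the product end.

B: What is the barrier?

A: Counting starts at the minimum at the start of the path, with gas-phase free energy (low modes after Grimme, 1 atm and 298 K). Both energies and geometries rest on OrbMol v2 (a neural network potential). The climb to the saddle point comes out as a 2.9 kcal/mol barrier. The blind forecast of 9.0 kcal/mol for the barrier was 6.1 kcal/mol too high. The barrier rests on a single starting conformer.

B: And where does the step finish?

A: The closure has a reaction energy that comes to -39.6 kcal/mol from start to end of the path. The potential stands in for ωB97M-V with def2-TZVPD.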